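Question: for the step `C#[C:4][C:6]#N.N[NH2:1]>>C#[CH:4].N#[C:6][NH:1]N`, what does a reading of the structures alone give for the barrier and the transition state, and what does the calculation give?

The forecaster could see the two reactants, `C#[C:4][C:6]#N` and `N[NH2:1]`, the two products, `C#[CH:4]` and `N#[C:6][NH:1]N`, and the list of the four bonds that change. It could see no energy, no distance and no bond order from any calculation. The drawn structures say this much. N1 is a nitrogen of the second reactant and carries H1. C6 is the carbon of the cyano group, and C4 is the alkyne carbon bonded to it. Between reactants and products N1-C6 forms and H1-C4 forms, while N1-H1 breaks and C6-C4 breaks. The four reacting atoms make a ring of four atoms at the transition state.

The forecaster reasoned that the cyano carbon is polarised and that the alkyne group pulls electron density from it. The approach of N1 to C6 should therefore be the cheap part of the motion, and the forecaster expected that bond to be substantially formed at the saddle point. It thought the rest would be costly. In the forecaster's view the small ring is an awkward arrangement, and the bond between the two carbons should be short and hard to break. The forecaster argued that C4 would accept the proton poorly until its bond to C6 had given way. It judged the nitrogen nucleophile to be of middling quality, and it expected no group to ease the cost. The forecaster concluded that the barrier should be of the kind it associated with four-centre exchanges at a strong single bond. On the energy balance the forecaster reasoned that the bonds made and the bonds lost would weigh about the same, so the two sides should lie near each other. The forecaster inferred that the transition state would be central, with the N-H bond stretched but unbroken and the proton between nitrogen and carbon.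

Now the calculation, geometry first. The saddle point shows 1.61 Å for H1-C4 and 1.47 Å for N1-C6 and 1.14 Å for N1-H1 and 2.10 Å for C6-C4 at the transition state. For what comes next, the bond orders are of Wiberg's kind, in the IAO basis and the charges are IAO charges, at B3LYP-D3(BJ)/def2-SVP on the data set's geometries. On the two forming bonds: the bond order of H1-C4 at the transition state, 0.26, is smaller than that of N1-C6, 0.91. On the two breaking bonds: the bond order of C6-C4 at the transition state, 0.32, is smaller than that of N1-H1, 0.58. As shares of each bond's change: N1-C6 has made 76% of its change in bond order at the transition state, and C6-C4 has made 71% of its change in bond order. For the two bonds to the hydrogen: N1-H1 has made 38% of its change in bond order, and H1-C4 has made 28% of its change in bond order. Over the whole ring, the four forming and breaking bonds have made 53% of their change in bond order on average. The calculation also gives a synchronicity of 0.75 at the transition state. The charges put a charge of -0.40 e on C4 at the transition state beside a charge of 0.29 e on H1.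

For the energies, energies are given in electronic energy at B3LYP-D3/TZVP in the gas phase, unless something else is named, and a barrier is counted from the separate reactants, each as the data set optimised it on its own. The RGD1 data set gives the energies, at B3LYP-D3/TZVP; ours, on the set's geometries, are the bond orders and charges, at B3LYP-D3(BJ)/def2-SVP; the set assigned the saddle point to this reaction with a trained classifier, and it reports no path followed from it at a DFT level. The calculation gives a barrier in electronic energy at B3LYP-D3/TZVP in the gas phase (above the separate reactants, each as the data set optimised it on its own) that comes to 72.6 kcal/mol. For the balance of the two sides it gives a reaction energy in electronic energy at B3LYP-D3/TZVP in the gas phase (between the molecules of the two sides, each as the data set optimised it on its own) that comes to 6.3 kcal/mol. At this level the calculation puts the products uphill of the near balance that was forecast. For the back reaction it gives a reverse barrier in electronic energy at B3LYP-D3/TZVP in the gas phase (above the separate products, each as the data set optimised it on its own) that comes to 66.3 kcal/mol.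

The verdicts come item by item. On the height of the barrier: the blind forecast of 42.0 kcal/mol for the barrier in electronic energy at B3LYP-D3/TZVP in the gas phase (above the separate reactants, each as the data set optimised it on its own) came out 30.6 kcal/mol too low. On the position of the saddle point: the blind forecast that the transition state would be central holds: the saddle point is central. On the new bond to nitrogen: the blind forecast of 1.75 Å for N1-C6 at the transition state came out 0.28 Å too long. On the N-H bond: the forecast of 1.25 Å for N1-H1 came out 0.11 Å too long, which counts as a hit.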